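In `COC[C:9]#[N+:1][CH-:7][C:2](C)=[O:8]>>COC[c:9]1[n:1][cH:7][c:2](C)[o:8]1` the one bond to be made is C9-O8, and no pair of bonded atoms comes apart. As drawn, from left to right, this step is a ring closure of a C-acyl nitrile ylide to an oxazole. The reactant `COC[C:9]#[N+:1][CH-:7][C:2](C)=[O:8]` is an open chain. C9 carries a methoxymethyl group and is triply bonded to N1, which bears a formal positive charge. N1 is joined to C7, a CH carbon with a formal negative charge, and C7 is bonded to C2, the carbonyl carbon of an acetyl group whose oxygen is O8. The product `COC[c:9]1[n:1][cH:7][c:2](C)[o:8]1` is a neutral five-membered ring of O8, C9, N1, C7 and C2, with C9 standing between O8 and N1. With alternating bonds drawn in the ring, C9-N1, a triple bond in the reactant, is a double bond. C7-C2 rises to a double bond, and C2-O8 drops to a single bond. Each reaction energy is taken between the reactant and the product, each at its lowest located minimum; electronic energies in the gas phase are used throughout; one set of geometries, optimised at B3LYP-D3(BJ)/def2-SVP, serves both levels. This step's reaction energy reads -36.5 kcal/mol at B3LYP-D3(BJ)/def2-SVP and -44.8 kcal/mol at ωB97M-V/def2-TZVP: a shift of -8.3 kcal/mol. Over 54 counted steps of this class, the same change of level shifts the reaction energy by -7.9 kcal/mol in the median, by -8.7 kcal/mol to -6.6 kcal/mol in eight of ten; among those counted, this step lies inside that span. For a further step of this class, the reaction energy at ωB97M-V/def2-TZVP is estimated as the one at B3LYP-D3(BJ)/def2-SVP less 7.9 kcal/mol, with a margin of 1.3 kcal/mol, as far as that span reaches from the median; the margin tells how well the one level can stand in for the other in this class, not how accurate either is. Worked on this step, -36.5 kcal/mol less 7.9 kcal/mol makes -44.4 kcal/mol, where ωB97M-V/def2-TZVP gives -44.8 kcal/mol; the two values lie 0.4 kcal/mol apart, inside the margin; without the median shift the two values lie 8.3 kcal/mol apart.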